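Let me start with what the forecaster could see. It saw the structures, the bonds that change, the level and the medium. It saw no number of the calculation. I look at the same drawing now: `O=[C:1]=[CH2:4].CC=[C:7]=[O:9]>>C/C=[C:7]1/[CH2:4][C:1](=O)[O:9]1`. As drawn, from left to right, this step is a [2+2] cycloaddition of two ketenes to a 4-alkylidene beta-lactone (the diketene type). Partner A is `[CH2:4]=[C:1]=O`, which bears C1 and C4, and partner B is `CC=[C:7]=[O:9]`, which bears C7 and O9.

I read the drawing first. Two bonds form, C4-C7 and C1-O9. The product as drawn holds a four-membered ring. The methyl group stays on the carbon next to C7, outside that ring.

Now the forecaster's reasoning, step by step. The forecaster reasoned that the methylene carbon C4 would be the nucleophilic end of partner A. It expected C7 of partner B to take that attack. It reasoned that O9 would then swing in and close onto C1. It expected C4-C7 to be short at the saddle point and C1-O9 to be still long. The forecaster concluded that such a saddle point would be central overall. For the height, the forecaster argued that the ring being closed would cost energy. It reasoned that the orthogonal approach of the two molecules would cost energy too. The forecaster reasoned that a bimolecular step would also pay an entropic price in free energy.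

That is the forecast. Now I turn to the calculation. What follows is free energy (harmonic, 1 M) at ωB97M-V/def2-TZVP on geometries from B3LYP-D3(BJ)/def2-SVP in the gas phase wherever nothing else is named, with each barrier counted from the separated molecules.

How high is the step? I split the electronic climb into its parts first. The 11.6 kcal/mol of electronic energy to distort partner A, the 30.9 kcal/mol of electronic energy to distort partner B and the electronic interaction energy of -22.4 kcal/mol between them add up to the barrier of 20.1 kcal/mol in electronic energy above the separated molecules at B3LYP-D3(BJ)/def2-SVP in the gas phase. Does a medium around the molecules touch that climb? Going from the gas phase to the SMD (solvation model based on density) continuum model of toluene at B3LYP-D3(BJ)/def2-SVP, in electronic energy, lowers the barrier, counted from the separated molecules, by 3.4 kcal/mol. Going from the gas phase to the SMD (solvation model based on density) continuum model of acetonitrile at B3LYP-D3(BJ)/def2-SVP, in electronic energy, lowers the barrier, counted from the separated molecules, by 7.2 kcal/mol.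

Now I go to free energy. On the geometries optimised at B3LYP-D3(BJ)/def2-SVP, the saddle point's and those of the minima on both sides, the barrier in free energy (harmonic, 1 M) above the separated molecules in the gas phase comes to 32.1 kcal/mol at B3LYP-D3(BJ)/def2-SVP, 33.1 kcal/mol at M06-2X/6-31G(d), 29.0 kcal/mol at PBE0-D3(BJ)/def2-TZVP, 34.0 kcal/mol at ωB97X-D/def2-SVP and 33.7 kcal/mol at ωB97M-V/def2-TZVP. The blind forecast of 32.0 kcal/mol for the barrier in free energy (harmonic, 1 M) above the separated molecules at ωB97M-V/def2-TZVP//B3LYP-D3(BJ)/def2-SVP in the gas phase came out 1.7 kcal/mol too low, which counts as a hit.

I want the far end of the step too. Between the two sides lies a -14.0 kcal/mol reaction energy in free energy (harmonic, 1 M) between the separate, relaxed molecules of the two sides at ωB97M-V/def2-TZVP//B3LYP-D3(BJ)/def2-SVP in the gas phase.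

Now the geometry, one bond at a time. I start with the bond joining C4 to C7. As a yardstick I take C4-C7 at 1.51 Å at the product end of the path. Against it stands C4-C7 at 1.63 Å at the transition state. The forecast of 2.05 Å for C4-C7 came out 0.42 Å too long.

On to the bond joining C1 to O9. Its yardstick is C1-O9 at 1.39 Å at the product end of the path. The optimised structure has C1-O9 at 2.41 Å at the transition state. The forecast of 2.55 Å for C1-O9 came out 0.14 Å too long, which counts as a hit.

I need a second measure now. Bond orders are Wiberg bond orders in the IAO basis and charges are IAO charges, at B3LYP-D3(BJ)/def2-SVP. How far has each forming bond come? I read a bond order of 0.74 for C4-C7 at the transition state and a bond order of 0.16 for C1-O9. Beside them stand a bond order of 1.19 for C4-C1 and a bond order of 1.43 for C7-O9. As for the sequence, along the path C4-C7 changes before C1-O9. Their balance comes to a synchronicity of 0.35 at the transition state. The two forming bonds have made 45% of their change in bond order on average at the transition state. The blind forecast that the transition state would be central holds: the saddle point is central.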